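How does the azide on the chlorinated ring join the alkene, point by point along the path?

Good question. Let us begin at the reactant end, with the two molecules as drawn: `Clc1ccccc1[N:7]=[N+:6]=[N-:4].N#CC[CH:8]=[CH2:2]>>N#CC[C@@H:8]1[N:7](c2ccccc2Cl)[N:6]=[N:4][CH2:2]1`. On the left stands the azide, a chain of three nitrogens, N7, N6 and N4. N7 is bonded to the benzene ring, whose neighbouring carbon carries a chlorine atom. N6 has the formal positive charge and N4 the formal negative one. On the right stands the alkene, with its double bond C8-C2. C2 is a methylene end, and C8 carries a methylene group that bears the cyano group.

Now read across the arrow. Two bonds form: N7-C8 and N4-C2. The two ends of the azide chain, N7 and N4, are the atoms that take up new partners, and N6 in the middle gains none. The product as drawn has a ring of five atoms, running C8, N7, N6, N4, C2 and back to C8. The benzene ring stays on N7, and the side chain with the cyano group stays on C8. N7-N6 drops to a single bond, and C8-C2 drops to a single bond. As drawn, N6 and N4 are joined by a double bond on both sides of the arrow. The step drawn here, read from left to right, is a 1,3-dipolar cycloaddition of an azide to an alkene.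

Unless something else is named, an energy here is an electronic energy at B3LYP-D3(BJ)/def2-SVP in the gas phase and a barrier is counted from the complex of the two partners. Bond orders are Wiberg bond orders in the IAO basis.

Keep your eye on the two pairs of atoms that must join, N7 with C8 and N4 with C2. In the calculation, the point at 1% of the stretch of the path in which the bonds change has an electronic energy at B3LYP-D3(BJ)/def2-SVP in the gas phase of 9.5 kcal/mol above the complex of the two partners, with 2.57 Å for N7-C8 (bond order 0.05), 2.59 Å for N4-C2 (0.05).

Now for the top of the climb. Where does the transition state lie? The transition state is reached at 47% of the stretch of the path in which the bonds change. Is it early or late? Early or late is judged here by the bond orders: on average the two forming bonds have come 38% of their way at the transition state (early under 40%, late over 60%), which makes it early; the place on the way, in per cent of the stretch, is a second measure. How high does it stand? The climb comes out as a barrier of 20.2 kcal/mol at B3LYP-D3(BJ)/def2-SVP in the gas phase, in electronic energy, above the complex of the two partners. Beside it stands a barrier of 24.3 kcal/mol at ωB97M-V/def2-TZVP//B3LYP-D3(BJ)/def2-SVP in the gas phase, in electronic energy, above the complex of the two partners.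

The path has a single stage. Look once more at N7-C8 and N4-C2: the point at 75% of the stretch of the path in which the bonds change has an electronic energy at B3LYP-D3(BJ)/def2-SVP in the gas phase of 9.8 kcal/mol above the complex of the two partners, with 1.88 Å for N7-C8 (bond order 0.65), 1.72 Å for N4-C2 (0.80).

The path goes on beyond the point at 75% of that stretch: the energy there is still 26.0 kcal/mol above the minimum at the product end of the path. The calculation gives a reaction energy of -16.2 kcal/mol at B3LYP-D3(BJ)/def2-SVP in the gas phase, in electronic energy, between the minima at the two ends of the path.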